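`C[C:7](C/[N:5]=[CH:4]/N)=[C:6]=O`

As drawn, the ketene carbon C7 of `C[C:7](C/[N:5]=[CH:4]/N)=[C:6]=O` carries a methyl group and a methylene link to N5, the nitrogen of a carbon-nitrogen double bond whose other end, C4, carries one hydrogen and an amino group. The step takes this one molecule to `C[C@:7]12C[N:5]1[C@H:4](N)[C:6]2=O`. What changes in this step is this: a carbon-carbon bond forms, a carbon-nitrogen bond forms, a carbon-carbon double bond becomes a single bond and a carbon-nitrogen double bond becomes a single bond; the class of this step holds steps that start from one molecule, taken from a public data set and computed anew, that share one pattern of such changes with it. For the class it counts which bonds change and which of them share an atom, nothing else in the molecule; no member has more than 9 non-hydrogen atoms.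

The ketene's central carbon, C6, bears the oxygen and is joined to C7 and to nothing else. N5 bears the methylene carbon and C4, and it has no hydrogen. The new bond C4-C6 joins the carbon that holds the amino group to the central ketene carbon. The new bond C7-N5 ties the methyl-bearing carbon to the nitrogen at the far end of its own methylene link. C7-C6 drops to a single bond, and C4-N5 drops to a single bond. At the saddle point the reacting atoms C4, C6, C7 and N5 form a ring of four atoms.

The product has two new rings sharing the C7-N5 bond: a three-membered ring of C7, the methylene carbon and N5, and a four-membered ring of C7, C6, C4 and N5. C6 is now a ring ketone carbon, and C4 and C7 are now stereocentres.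

Barriers from the minimum at the reactant end of the path, in electronic energy, in the gas phase, on geometries optimised at B3LYP-D3(BJ)/def2-SVP. +1.3 kcal/mol: by so much this step's barrier moves from B3LYP-D3(BJ)/def2-SVP, 43.7 kcal/mol, to ωB97M-V/def2-TZVP, 45.0 kcal/mol. In its class, 91 steps computed alike, the same change comes to -2.8 kcal/mol in the median and to between -6.6 kcal/mol and +1.3 kcal/mol in eight of ten: this step lies at the upper edge of that span. Here the allowance outweighs the class's median move, -2.8 kcal/mol; the barrier at ωB97M-V/def2-TZVP of a next step computed alike is estimated by its barrier at B3LYP-D3(BJ)/def2-SVP with the class's median added, give or take 4.1 kcal/mol: of the steps counted, eight of ten or more bear that out. If nothing is added, this step's barrier at B3LYP-D3(BJ)/def2-SVP is 1.3 kcal/mol off the one at ωB97M-V/def2-TZVP; adding the median gives 40.9 kcal/mol and leaves 4.1 kcal/mol: within the allowance; for this one step adding the median widens the miss. The 91 steps counted include this step.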